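Bonds to make and break in `CC[C:2]#[N+:1][C-:4](C)C.CN(C)[C:5]#[N:8]>>CC[C:2]1=[N:1][C:4](C)(C)[N:8]=[C:5]1N(C)C`: C2-C5 and C4-N8 are the two to make, and the list of bonds to break is empty as drawn. As drawn, from left to right, this step is a 1,3-dipolar cycloaddition of a nitrile ylide to a cyano group. Notes to self on the pieces. The ylide `CC[C:2]#[N+:1][C-:4](C)C` is a three-atom chain, C2, N1, C4, with a triple bond joining C2 and N1, a formal plus charge on N1 and a formal minus charge on C4. C2 carries an ethyl group; C4 carries two methyl groups. The partner `CN(C)[C:5]#[N:8]` has C5 and N8 as its cyano group, and C5 carries a dimethylamino group. Each end of the ylide chain meets one end of the cyano group: C2 pairs with C5, C4 pairs with N8. C5-N8 is drawn triple in the partner and double in the product. The product `CC[C:2]1=[N:1][C:4](C)(C)[N:8]=[C:5]1N(C)C` is a neutral five-membered ring with two nitrogens in it. C4 now has four single bonds, to N1, N8 and its two methyl groups, and C2 is doubly bonded to N1.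

The geometries come from B3LYP-D3(BJ)/def2-SVP; the barriers, electronic energies in the gas phase, count from the separated molecules. At B3LYP/def2-SVP this step's barrier is 11.2 kcal/mol, at B3LYP-D3(BJ)/def2-SVP 3.2 kcal/mol: a move by -8.0 kcal/mol. The median move among 34 steps of its class computed alike is -6.2 kcal/mol; between -8.2 kcal/mol and -5.1 kcal/mol fall eight of ten moves: this step lies inside that span. For a next step of this class computed alike, add the class's median to its barrier at B3LYP/def2-SVP and allow 2.0 kcal/mol either way for the barrier at B3LYP-D3(BJ)/def2-SVP: in eight of ten cases or more a counted step stayed within the allowance. Taken as it is, this step's barrier at B3LYP/def2-SVP misses the one at B3LYP-D3(BJ)/def2-SVP by 8.0 kcal/mol; the sum comes to 5.0 kcal/mol with the median, 1.8 kcal/mol away: within the allowance. This step does not belong to the 34 steps counted.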